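`O=[C:3]=[CH:4]Br.O=[N+]([O-])c1cccc([CH:9]=[O:8])c1`

I read the drawing before anything else. C4 carries a bromine and a hydrogen, and its neighbour C3 holds the ketene oxygen: that is `O=[C:3]=[CH:4]Br`. C9 is the aldehyde carbon, double-bonded to O8 and carrying one hydrogen. The group that varies sits on C9 itself, an atom that takes on a new bond. I name the members by that group: the 3-nitrophenyl member, from `[O:8]=[CH:9]c1cccc([N+](=O)[O-])c1`, and the difluoromethyl member, from `[O:8]=[CH:9]C(F)F`. C4-C9 forms. C3-O8 forms. The drawn product is a four-membered lactone, `O=C1O[C@H](c2cccc([N+](=O)[O-])c2)[C@@H]1Br` in one member and `O=C1O[C@@H](C(F)F)[C@H]1Br` in the other.

Before any number, I take up a forecast made from these structures alone. The forecaster reasoned that a more electrophilic C9 would engage C4 more easily. It reasoned that the difluoromethyl group would pull density from C9 directly through one bond. It reasoned that the 3-nitrophenyl group would withdraw only through the ring and would give up its conjugation as C9 pyramidalized. It expected the difluoromethyl member to have the lower barrier, and it guessed a size for the gap.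

Unless something else is named, an energy here is an electronic energy at ωB97M-V/def2-TZVP on geometries from B3LYP-D3(BJ)/def2-SVP in the gas phase, and a barrier is counted from the separated molecules. On the order of the two barriers, the blind forecast that the difluoromethyl member would have the lower barrier holds: the barrier in electronic energy above the separated molecules at ωB97M-V/def2-TZVP//B3LYP-D3(BJ)/def2-SVP in the gas phase for the 3-nitrophenyl member, 20.3 kcal/mol, is higher than that for the difluoromethyl member, 18.5 kcal/mol. The blind forecast of 2.0 kcal/mol for the gap by which the difluoromethyl member would lie below the other, both barriers taken in electronic energy above the separated molecules at ωB97M-V/def2-TZVP//B3LYP-D3(BJ)/def2-SVP in the gas phase, came out 0.2 kcal/mol too large, which counts as a hit.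

Now the difference itself, from one member to the other. The barrier in electronic energy above the separated molecules at ωB97M-V/def2-TZVP//B3LYP-D3(BJ)/def2-SVP in the gas phase of the 3-nitrophenyl member lies 1.8 kcal/mol above that of the difluoromethyl member.

I turn to the two transition states and take the bonds one at a time. C9 carries the group, and C4 is its partner in a new bond. The bond I take up now is C4-C9. C4-C9 at the transition state of the 3-nitrophenyl member, 2.43 Å, is longer than that bond at the transition state of the difluoromethyl member, 2.18 Å. Then comes the other new bond, C3-O8. C3-O8 at the transition state of the 3-nitrophenyl member, 1.72 Å, is shorter than that bond at the transition state of the difluoromethyl member, 1.96 Å.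

Lengths are one measure, and I want the second one too. By bond order is meant the Wiberg bond order in the IAO basis, at B3LYP-D3(BJ)/def2-SVP. How far have the two forming bonds come? The mean share of their change in bond order that the two forming bonds have made at the transition state of the difluoromethyl member, 30%, and that at the transition state of the 3-nitrophenyl member, 35%, are about the same. How evenly do they change? The synchronicity at the transition state of the difluoromethyl member, 0.94, is larger than that at the transition state of the 3-nitrophenyl member, 0.67. Where on the path do these saddle points stand? The transition state is early in both members.

Where does the step end? The reaction energy in electronic energy between the separate, relaxed molecules of the two sides at ωB97M-V/def2-TZVP//B3LYP-D3(BJ)/def2-SVP in the gas phase for the difluoromethyl member, -38.8 kcal/mol, is lower than that for the 3-nitrophenyl member, -33.2 kcal/mol.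

One more comparison of the two barriers remains. The barrier in electronic energy above the separated molecules at B3LYP-D3(BJ)/def2-SVP in the gas phase for the difluoromethyl member, 14.5 kcal/mol, and that for the 3-nitrophenyl member, 14.5 kcal/mol, are about the same.

Does the C4-C9 distance at the transition state go along with the barrier in this pair?

In this pair the lower barrier in electronic energy above the separated molecules at ωB97M-V/def2-TZVP//B3LYP-D3(BJ)/def2-SVP in the gas phase goes with the shorter C4-C9 distance at the transition state.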